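The ring of atoms in which the bonds change is where I look first in `CC(=O)/[CH:4]=[CH:9]/[CH:2]=[CH2:1].c1coc(C[CH:6]=[O:8])c1>>CC(=O)[C@H:4]1[CH:9]=[CH:2][CH2:1][C@H:6](Cc2ccco2)[O:8]1`. At the transition state the reacting atoms form a ring of six atoms: C1, C2, C9, C4, O8 and C6. The step drawn here, read from left to right, is a hetero-Diels-Alder reaction of a diene with a heterodienophile.

On the left, C1 is the bare methylene end of the diene and C4 is the end that carries the acetyl group. The aldehyde offers C6 and O8, and a methylene link joins C6 to the furan ring. On the right, C1-C6 and C4-O8 are new bonds, and the product has a six-membered ring with one oxygen in it. C6-O8 drops to a single bond. C1-C2 and C9-C4 drop to single bonds, and C2-C9 rises to a double bond. The saddle point in the calculation is the exo one.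

That saddle point and the minima on both sides were optimised at B3LYP-D3(BJ)/def2-SVP. Every other level here is a single point on those geometries. As a synthetic chemist reading a paper, I want to know what a barrier looks like at each of them. How high is it at the geometry's own level? What do the other levels give for the same structures? And how far does each one stand from the geometry's own level?

Energies are given in electronic energy at B3LYP-D3(BJ)/def2-SVP in the gas phase and a barrier is counted from the separated molecules, unless something else is named. The starting point is a barrier that comes to 18.2 kcal/mol above the separated molecules, in electronic energy at B3LYP-D3(BJ)/def2-SVP in the gas phase.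

The first single point gives a barrier that comes to 28.5 kcal/mol above the separated molecules, in electronic energy at B3LYP/6-31G(d)//B3LYP-D3(BJ)/def2-SVP in the gas phase. The second gives a barrier that comes to 23.1 kcal/mol above the separated molecules, in electronic energy at B3LYP-D3(BJ)/def2-TZVP//B3LYP-D3(BJ)/def2-SVP in the gas phase. Turning to the other functional, the calculation has a barrier that comes to 23.6 kcal/mol above the separated molecules, in electronic energy at ωB97X-D/6-311+G(d,p)//B3LYP-D3(BJ)/def2-SVP in the gas phase. The final single point gives a barrier that comes to 25.7 kcal/mol above the separated molecules, in electronic energy at ωB97X-D/def2-TZVP//B3LYP-D3(BJ)/def2-SVP in the gas phase.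

What about the product end of the step? The geometry's own level has a -24.4 kcal/mol reaction energy between the separate, relaxed molecules of the two sides, in electronic energy at B3LYP-D3(BJ)/def2-SVP in the gas phase. Taking the levels in the same order, the first entry is a -15.1 kcal/mol reaction energy between the separate, relaxed molecules of the two sides, in electronic energy at B3LYP/6-31G(d)//B3LYP-D3(BJ)/def2-SVP in the gas phase. The second is a -17.2 kcal/mol reaction energy between the separate, relaxed molecules of the two sides, in electronic energy at B3LYP-D3(BJ)/def2-TZVP//B3LYP-D3(BJ)/def2-SVP in the gas phase. Then comes a -25.5 kcal/mol reaction energy between the separate, relaxed molecules of the two sides, in electronic energy at ωB97X-D/6-311+G(d,p)//B3LYP-D3(BJ)/def2-SVP in the gas phase. The final entry is a -24.3 kcal/mol reaction energy between the separate, relaxed molecules of the two sides, in electronic energy at ωB97X-D/def2-TZVP//B3LYP-D3(BJ)/def2-SVP in the gas phase.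

Now back to the barrier, with each single point set against the geometry's own level. To start, going from B3LYP-D3(BJ)/def2-SVP to B3LYP/6-31G(d)//B3LYP-D3(BJ)/def2-SVP, in electronic energy in the gas phase, raises the barrier, counted from the separated molecules, by 10.3 kcal/mol. Next, going from B3LYP-D3(BJ)/def2-SVP to B3LYP-D3(BJ)/def2-TZVP//B3LYP-D3(BJ)/def2-SVP, in electronic energy in the gas phase, raises the barrier, counted from the separated molecules, by 4.9 kcal/mol. With the other functional, going from B3LYP-D3(BJ)/def2-SVP to ωB97X-D/6-311+G(d,p)//B3LYP-D3(BJ)/def2-SVP, in electronic energy in the gas phase, raises the barrier, counted from the separated molecules, by 5.4 kcal/mol. Finally, going from B3LYP-D3(BJ)/def2-SVP to ωB97X-D/def2-TZVP//B3LYP-D3(BJ)/def2-SVP, in electronic energy in the gas phase, raises the barrier, counted from the separated molecules, by 7.5 kcal/mol.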